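Notes to self on this step. The forecaster could see the structures, the bonds that change, the level and the medium, and it could see no number of the calculation. The step as drawn: `N#CC[C:1](CC#N)=[S+:9][O-:4].FC(F)(F)[C:5]#[CH:8]>>N#CC[C:1]1(CC#N)[S:9][O:4][CH:8]=[C:5]1C(F)(F)F`. The step drawn here, read from left to right, is a 1,3-dipolar cycloaddition of a sulfine (a thiocarbonyl oxide) to an alkyne. Partner A is `N#CC[C:1](CC#N)=[S+:9][O-:4]`, which bears C1, O4 and S9, and partner B is `[CH:8]#[C:5]C(F)(F)F`, which bears C5 and C8.

Reading the drawing: C1 carries two cyanomethyl groups and is double-bonded to S9, and S9 carries O4. S9 has the formal positive charge and O4 the formal negative one. On the other side, C5 carries the trifluoromethyl group and C8 is the terminal alkyne carbon with its hydrogen. In the product C1-C5 and O4-C8 are the new bonds, C1-S9 drops to a single bond and C5-C8 drops to a double bond. The product ring has five atoms: C1, S9, O4, C8 and C5.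

The forecaster thought that the two cyanomethyl groups would damp the nucleophilic character of C1. It expected C1-C5 to be the reluctant bond of the two, with C5 already carrying the trifluoromethyl group. The forecaster argued that the trifluoromethyl group would make C8 electron-poor. The forecaster reasoned that the small oxygen O4 should reach C8 at the shorter distance, so that C1-C5 should stay the longer contact at the saddle point. The forecaster judged both bonds to be neither reactant-like nor product-like there, and it pictured a central transition state. The forecaster reasoned that an electron-poor alkyne should ease the barrier somewhat. It expected the loss of the alkyne pi system and the cost of bending both partners to push back against that.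

Now the calculation. On the frontier orbitals, the gap from the HOMO of partner A to the LUMO of partner B at B3LYP-D3(BJ)/def2-SVP, 7.3 eV, is larger than the gap from the HOMO of partner B to the LUMO of partner A at B3LYP-D3(BJ)/def2-SVP, 5.9 eV. The saddle point has a single imaginary frequency of 416i cm-1.

Take the carbon-carbon contact: the optimised structure has C1-C5 at 2.35 Å at the transition state. The forecast of 2.40 Å for C1-C5 was 0.05 Å too long, which counts as a hit. On the oxygen side the structure has O4-C8 at 2.05 Å. The forecast of 2.05 Å for O4-C8 was exactly right, which counts as a hit. For scale, the finished ring has C1-C5 at 1.52 Å at the product end of the path and O4-C8 at 1.33 Å.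

Next question: how far have the bonds come? Charges are IAO charges and bond orders are Wiberg bond orders in the IAO basis, at B3LYP-D3(BJ)/def2-SVP. The two new bonds show C1-C5 with a bond order of 0.28 at the transition state and O4-C8 with a bond order of 0.34. The three old ones show C1-S9 with a bond order of 1.35, C5-C8 with a bond order of 2.47 and S9-O4 with a bond order of 1.16. C1-C5 has made 28% of its change in bond order, and O4-C8 has made 29% of its change in bond order. On average the two forming bonds stand at 29% of their change in bond order. The blind forecast that the transition state would be central does not hold: the saddle point is early.

O4-C8 and C1-C5 are about equally far along at the transition state, with a synchronicity of 0.98 at the transition state. The path has a single stage. On charge flow, partner A has given up 0.04 e of charge at the transition state, and partner B has taken up 0.04 e of charge at the transition state.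

Energies now: barriers are counted from the separated molecules; unless something else is named they are given in enthalpy, in the gas phase, at ωB97M-V/def2-TZVP//B3LYP-D3(BJ)/def2-SVP. For the whole step the calculation has a -56.5 kcal/mol reaction energy in enthalpy between the separate, relaxed molecules of the two sides at ωB97M-V/def2-TZVP//B3LYP-D3(BJ)/def2-SVP in the gas phase. The climb comes out as a 19.6 kcal/mol barrier in enthalpy above the separated molecules at ωB97M-V/def2-TZVP//B3LYP-D3(BJ)/def2-SVP in the gas phase. The blind forecast of 22.0 kcal/mol for the barrier in enthalpy above the separated molecules at ωB97M-V/def2-TZVP//B3LYP-D3(BJ)/def2-SVP in the gas phase was 2.4 kcal/mol too high.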